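The case starts from two small reactants, and the groups on their reacting atoms can be read directly from the drawings. One reactant is `C[C:3]#[N+:1][CH2-:9]`: a methyl group sits on C3, C3 is triply bonded to N1, N1 bears a formal positive charge, and the methylene end C9 on N1 bears a formal negative charge. The other reactant is `C[C:8](C)=[CH:5][N+](=O)[O-]`: two methyl groups sit on C8, C8 is doubly bonded to C5, and C5 carries the nitro group and one hydrogen.

Two pairings of these ends are open. One is the nitro-bearing carbon at substituted carbon path: `C[C:3]#[N+:1][CH2-:9].C[C:8](C)=[CH:5][N+](=O)[O-]>>C[C:3]1=[N:1][CH2:9][C:8](C)(C)[C@H:5]1[N+](=O)[O-]`. Here C3-C5 and C9-C8 form. The rival is the nitro-bearing carbon at unsubstituted carbon path: `C[C:3]#[N+:1][CH2-:9].C[C:8](C)=[CH:5][N+](=O)[O-]>>C[C:3]1=[N:1][CH2:9][C@@H:5]([N+](=O)[O-])[C:8]1(C)C`. Here C3-C8 and C9-C5 form. On both paths C5-C8 drops to a single bond and C3-N1 drops to a double bond. Either way a five-membered ring results. In both products the carbon with the nitro group stays bonded to the carbon with the two methyl groups.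

From these structures the forecaster reasoned that C9 would act as the nucleophilic end and C3 as the electrophilic end, which is probably mistaken, as the nucleophilic end of such a nitrile ylide is usually the nitrile carbon, here C3. The forecaster reasoned that the nitro group would make C8 the electrophilic site of the alkene. It expected that C9 meeting C8 and C3 meeting C5 would let charge flow onto the nitro group and would lower the barrier. The forecaster thought that the opposite pairing would, on that view of C9, be electronically mismatched and that it would force two substituted carbons close together. The forecaster expected that polarity and substitution would point the same way, and that the nitro-bearing carbon at substituted carbon path would have the lower barrier by a clear gap.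

What follows is electronic energy at ωB97M-V/def2-TZVP on geometries from B3LYP-D3(BJ)/def2-SVP in the gas phase, with each barrier counted from the separated molecules, wherever nothing else is named. The blind forecast that the nitro-bearing carbon at substituted carbon path would have the lower barrier does not hold: the barrier in electronic energy above the separated molecules at ωB97M-V/def2-TZVP//B3LYP-D3(BJ)/def2-SVP in the gas phase on the nitro-bearing carbon at substituted carbon path, 2.3 kcal/mol, is higher than that on the nitro-bearing carbon at unsubstituted carbon path, 0.9 kcal/mol. On the size of the gap, the blind forecast of 5.0 kcal/mol for the gap by which the nitro-bearing carbon at substituted carbon path would lie below the other, both barriers taken in electronic energy above the separated molecules at ωB97M-V/def2-TZVP//B3LYP-D3(BJ)/def2-SVP in the gas phase, came out 6.4 kcal/mol too large.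

Now to the saddle points themselves. The optimised structure of one path has 2.54 Å for C3-C5 and 2.44 Å for C9-C8 at the transition state of the nitro-bearing carbon at substituted carbon path, and that of the other has 2.28 Å for C3-C8 and 2.76 Å for C9-C5 at the transition state of the nitro-bearing carbon at unsubstituted carbon path. By bond order is meant the Wiberg bond order in the IAO basis, by charge the IAO charge, at B3LYP-D3(BJ)/def2-SVP. On progress along the two forming bonds, at the transition state of the nitro-bearing carbon at unsubstituted carbon path, C3-C8 is further along than C9-C5. For the position on the path, the transition state is early in both paths.

In the calculation, the barrier in electronic energy above the separated molecules at ωB97M-V/def2-TZVP//B3LYP-D3(BJ)/def2-SVP in the gas phase of the nitro-bearing carbon at substituted carbon path lies 1.4 kcal/mol above that of the nitro-bearing carbon at unsubstituted carbon path. The nitro-bearing carbon at unsubstituted carbon path is favoured over the nitro-bearing carbon at substituted carbon path, of the paths computed. For the overall change, the reaction energy in electronic energy between the separate, relaxed molecules of the two sides at ωB97M-V/def2-TZVP//B3LYP-D3(BJ)/def2-SVP in the gas phase on the nitro-bearing carbon at unsubstituted carbon path, -78.2 kcal/mol, and that on the nitro-bearing carbon at substituted carbon path, -77.4 kcal/mol, are about the same. The barrier in electronic energy above the separated molecules at B3LYP-D3(BJ)/def2-SVP in the gas phase on the nitro-bearing carbon at unsubstituted carbon path, -2.3 kcal/mol, and that on the nitro-bearing carbon at substituted carbon path, -1.6 kcal/mol, are about the same.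

The charges at the two saddle points come next. On the methyl-bearing carbon, the charge on C3 at the transition state of the nitro-bearing carbon at substituted carbon path, 0.12 e, is more positive than that at the transition state of the nitro-bearing carbon at unsubstituted carbon path, 0.07 e. On the methylene end, the charge on C9 at the transition state of the nitro-bearing carbon at unsubstituted carbon path, -0.23 e, is more positive than that at the transition state of the nitro-bearing carbon at substituted carbon path, -0.30 e. Does the barrier go along with the charge on C9 at the transition state here?

In this pair the lower barrier in electronic energy above the separated molecules at ωB97M-V/def2-TZVP//B3LYP-D3(BJ)/def2-SVP in the gas phase goes with the less negative charge on C9 at the transition state.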